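In `C[C:8]([CH:9]=[CH2:4])=[CH2:6]` a methyl group sits on C8, while C9 carries only hydrogen; C4 and C6 are the two methylene ends of the four-carbon chain. In `c1csc([CH:5]=[O:3])c1` the carbon C5 of the aldehyde group is attached directly to a thiophene ring, beside the sulfur, and bears the oxygen O3.

What must change to reach `C[C:8]1=[CH:9][CH2:4][C@H:5](c2cccs2)[O:3][CH2:6]1`? C4-C5 forms and C6-O3 forms, so a six-membered ring with one oxygen atom closes. Inside the chain, C9-C8 rises to a double bond. C4-C9 drops to a single bond, and C8-C6 drops to a single bond. The aldehyde's own bond C5-O3 drops to a single bond as well. The methyl group ends up on the ring's remaining double bond, and the thiophene ring on the carbon next to the ring oxygen.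

What does the saddle point look like? The reacting atoms form a ring of six atoms there, and the arrangement is endo. The structures of the saddle point, of the two reactants and of the product were optimised at B3LYP-D3(BJ)/def2-SVP in the gas phase; every other level named below is a single point on those structures.

How high is the barrier at the level of the geometries, and what do the other levels make of the same structures? A word on conventions is needed before any energy: energies are given in electronic energy at B3LYP-D3(BJ)/def2-SVP in the gas phase, unless something else is named, and a barrier is counted from the separated molecules. For the approach of the two molecules the calculation finds a barrier of 22.7 kcal/mol in electronic energy above the separated molecules at B3LYP-D3(BJ)/def2-SVP in the gas phase.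

What do the two levels built on the next functional give? With one basis set the result is a barrier of 24.7 kcal/mol in electronic energy above the separated molecules at M06-2X/6-31G(d)//B3LYP-D3(BJ)/def2-SVP in the gas phase. With the other basis set it is a barrier of 26.6 kcal/mol in electronic energy above the separated molecules at M06-2X/6-311+G(d,p)//B3LYP-D3(BJ)/def2-SVP in the gas phase.

And the three levels of the remaining family? The single point in the basis set of the geometries yields a barrier of 25.9 kcal/mol in electronic energy above the separated molecules at ωB97X-D/def2-SVP//B3LYP-D3(BJ)/def2-SVP in the gas phase. Next stands a barrier of 28.5 kcal/mol in electronic energy above the separated molecules at ωB97X-D/6-311+G(d,p)//B3LYP-D3(BJ)/def2-SVP in the gas phase. The series closes with a barrier of 30.2 kcal/mol in electronic energy above the separated molecules at ωB97X-D/def2-TZVP//B3LYP-D3(BJ)/def2-SVP in the gas phase.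

How does each of these stand against the level of the geometries? Taking the levels in the same order, going from B3LYP-D3(BJ)/def2-SVP to M06-2X/6-31G(d)//B3LYP-D3(BJ)/def2-SVP, in electronic energy in the gas phase, raises the barrier, counted from the separated molecules, by 2.0 kcal/mol. Going from B3LYP-D3(BJ)/def2-SVP to M06-2X/6-311+G(d,p)//B3LYP-D3(BJ)/def2-SVP, in electronic energy in the gas phase, raises the barrier, counted from the separated molecules, by 3.9 kcal/mol. Going from B3LYP-D3(BJ)/def2-SVP to ωB97X-D/def2-SVP//B3LYP-D3(BJ)/def2-SVP, in electronic energy in the gas phase, raises the barrier, counted from the separated molecules, by 3.2 kcal/mol. Going from B3LYP-D3(BJ)/def2-SVP to ωB97X-D/6-311+G(d,p)//B3LYP-D3(BJ)/def2-SVP, in electronic energy in the gas phase, raises the barrier, counted from the separated molecules, by 5.8 kcal/mol. Going from B3LYP-D3(BJ)/def2-SVP to ωB97X-D/def2-TZVP//B3LYP-D3(BJ)/def2-SVP, in electronic energy in the gas phase, raises the barrier, counted from the separated molecules, by 7.4 kcal/mol.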